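The groups at the reacting atoms can be read straight off this drawing: `C/[C:4]([N:6]=[N+:8]=[N-:3])=[N:5]\c1ccc(-c2ccccn2)cc1>>C[c:4]1[n:6][n:8][n:3][n:5]1-c1ccc(-c2ccccn2)cc1`. As drawn, from left to right, this step is an azide-tetrazole ring closure.

Start at C4, the one carbon among the labelled atoms. It carries a methyl group, and that methyl group stays on C4 on both sides of the arrow. C4 also carries the azide chain, which is attached through N6 and runs from N6 through N8 to N3. N3 is the free end of the chain, bonded to N8 alone. The remaining partner of C4 is N5, joined to it by a double bond in the drawn reactant. N5 bears an aryl group: a benzene ring with a pyridine ring at its para position, the link running through the pyridine carbon next to the pyridine nitrogen. None of the labelled atoms carries a hydrogen. In the drawn reactant N8 has the formal plus charge and N3 the formal minus charge. The drawn product has no formal charges.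

Now the right-hand side, `C[c:4]1[n:6][n:8][n:3][n:5]1-c1ccc(-c2ccccn2)cc1`. The tetrazole there is a five-membered ring of four nitrogens and one carbon. Going round it, the atoms read C4, N6, N8, N3, N5, and N5 closes back onto C4. Every atom of the reactant is still present, so the product is an isomer of `C/C(N=[N+]=[N-])=N\c1ccc(-c2ccccn2)cc1`.

One bond forms: N5-N3, which joins the nitrogen bearing the aryl group to the free end of the azide chain. No bond is drawn as breaking. The other changes lie in bonds that stay in place. C4-N6 is a single bond in the drawn reactant, and N5-C4 is a double bond there. Both end up as ring bonds of the tetrazole. N8-N3, the end link of the azide chain, also ends up in the ring. In the product the methyl group sits on C4 and the aryl group on N5, so the two substituents stand on neighbouring ring atoms. The benzene ring and the pyridine ring stay outside the new ring, and the pyridine nitrogen is untouched by the change of bonds.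

At B3LYP-D3(BJ)/def2-SVP in the gas phase: electronic energies, counted from the minimum at the reactant end of the path; a bond's progress is the share made of its change in Wiberg bond order between the path's two ends. 14.1 kcal/mol up to the saddle point, -11.8 kcal/mol from end to end of the path. The saddle point has N5-N3 at 2.17 Å (bond order 0.33). At the saddle point the forming bond has come 24% of its way; its class, 382 steps computed alike, has a median of 36%, with eight of ten from 23% to 39%: this step lies at the lower edge of that span, within a point of its end. Halved at the median of their reaction energies, +0.9 kcal/mol, these steps show a median of 25% at the saddle points of the half with the lower reaction energies and of 38% in the other half: in this class the bonds have come less far at the saddle points of the steps with the lower reaction energies; this step is of the half with the lower reaction energies. Beside two other classes computed alike, from the most downhill on, each with its median reaction energy and the median of how far the bonds have come at its saddle points: a diimide reduction of an alkyne, 67 steps: -89.5 kcal/mol, 15%; a [3,3]-sigmatropic rearrangement of an allylic cyanate or thiocyanate to an isocyanate or isothiocyanate, 162 steps: -29.8 kcal/mol, 38%; this step's class, 382 steps: +0.9 kcal/mol, 36%. On a next step of this step's class allow for 13 points to either side of the class's median: eight of ten or more of its steps lie within that; less far the lower that next step's reaction energy. At the more reliable ωB97M-V/def2-TZVP the median reaction energy for this step's class would be about -5 kcal/mol in place of +0.9 kcal/mol, so over half of the steps counted for it are downhill, not uphill.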